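`CO[B:8](OC)[CH2:5][C:2](c1c(F)c(F)c(F)c(F)c1F)=[O:3]`

Boron B8 carries two methoxy groups and the methylene carbon C5. C5 is joined to the carbonyl carbon C2, and C2 carries the carbonyl oxygen O3 and a pentafluorophenyl ring. The reaction as drawn is `CO[B:8](OC)[CH2:5][C:2](c1c(F)c(F)c(F)c(F)c1F)=[O:3]>>CO[B:8](OC)[O:3][C:2](c1c(F)c(F)c(F)c(F)c1F)=[CH2:5]`. The bond B8-O3 forms and the bond B8-C5 breaks, while C5-C2 rises to a double bond and C2-O3 drops to a single bond.

As drawn, from left to right, this step is a 1,3-shift of boron from carbon to oxygen in an alpha-boryl ketone.

From these structures the forecaster reasoned that trading a boron-carbon bond for a stronger boron-oxygen bond should make the step clearly favourable. The two methoxy groups would blunt the Lewis acidity of boron and make the attack of oxygen harder. The pentafluorophenyl ring was expected to weaken the oxygen as a donor and to stabilise the enolate character developing on C5. The forecaster judged that these effects would partly cancel. The forecaster concluded that this balance and the favourable push should fix the height of the barrier at a four-centre transition state.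

The forecaster reasoned that the oxygen lone pair could reach boron while B8-C5 would still be largely intact, so B8-O3 should start to form before B8-C5 stretched. A clearly favourable step should have its transition state roughly midway. A single rearrangement through four centres would leave no intermediate and no plateau, so the path should run in one stage.

Throughout, energies are given in electronic energy at B3LYP-D3(BJ)/def2-SVP in the gas phase, unless something else is named, and a barrier is counted from the minimum at the reactant end of the path. For the boron bonds, by bond order is meant the Wiberg bond order in the IAO basis. The atom to watch is B8, between O3 and C5: 25% into the stretch of the path in which the bonds change, the electronic energy at B3LYP-D3(BJ)/def2-SVP in the gas phase stands at 25.8 kcal/mol above the minimum at the reactant end of the path; B8-O3 is 1.76 Å long (bond order 0.42), B8-C5 is 1.73 Å long (0.74).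

Where does the transition state lie? The transition state comes at 38% of the stretch of the path in which the bonds change. The blind forecast that the transition state would be central holds: the two forming and breaking bonds have made 52% of their change in bond order at the transition state, on average: by that measure (under 40% early, over 60% late) it is central; where it lies on the way, in per cent of the stretch, is another measure.

Do the two boron bonds change together or one after the other? B8-O3 reaches half of its change at 32% of the stretch of the path in which the bonds change. B8-C5 reaches half of its change at 40% of that stretch. At the transition state, B8-C5 is less advanced than B8-O3. On the sequence, the blind forecast that B8-O3 would change before B8-C5 along the path has the numbers leaning in its favour: they put B8-O3 ahead, though not by enough on every measure for a firm call.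

How high is the barrier? The calculation gives a 28.4 kcal/mol barrier in electronic energy above the minimum at the reactant end of the path at ωB97M-V/def2-TZVP//B3LYP-D3(BJ)/def2-SVP in the gas phase. Beside it stands a 29.8 kcal/mol barrier in electronic energy above the minimum at the reactant end of the path at B3LYP-D3(BJ)/def2-SVP in the gas phase. The blind forecast of 16.0 kcal/mol for the barrier in electronic energy above the minimum at the reactant end of the path at B3LYP-D3(BJ)/def2-SVP in the gas phase came out 13.8 kcal/mol too low.

How many stages does the path have? The blind forecast that the path would run in one stage holds: the path has a single stage.

Back at B8 and its bonds to O3 and C5, 76% into the stretch of the path in which the bonds change, the electronic energy at B3LYP-D3(BJ)/def2-SVP in the gas phase stands at 10.1 kcal/mol above the minimum at the reactant end of the path; B8-O3 is 1.41 Å long (bond order 0.92), B8-C5 is 2.48 Å long (0.04).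

At 76% of that stretch the path is not yet at its end: the energy there lies 22.7 kcal/mol above the minimum at the product end of the path. The step has a -12.6 kcal/mol reaction energy in electronic energy between the minima at the two ends of the path at B3LYP-D3(BJ)/def2-SVP in the gas phase.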